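Which bonds have to be made and broken between the labelled atoms of `C[N+:1](=[CH2:6])[CH2-:8].c1cc(C[C:7]#[CH:3])co1>>C[N:1]1[CH2:6][CH:3]=[C:7](Cc2ccoc2)[CH2:8]1`?

As drawn, from left to right, this step is a 1,3-dipolar cycloaddition of an azomethine ylide to an alkyne.

The bonds to make are C6-C3 and C8-C7, two new carbon-carbon bonds, each joining an end of the ylide to an end of the alkyne. No bond is gone altogether. C6-N1, drawn double on the left, drops to a single bond, and C3-C7, drawn triple on the left, is drawn double on the right.

What are the two molecules on the left? The ylide carries a methyl group on N1, which bears a formal positive charge and stands between C6 and C8. C8 bears the formal negative charge. C6 and C8 are methylene ends with two hydrogens each. The alkyne is terminal: C3 bears one hydrogen, and C7 bears a methylene group that links it to a furan ring, at a ring carbon not bonded to the ring oxygen.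

What is the molecule on the right? It is one neutral molecule with a ring of five atoms: N1, C6, C3, C7 and C8, in that order. The furan ring stands outside this new ring, attached through the methylene group on C7.

A reaction energy is the difference between the separate, relaxed molecules of the two sides; the comparison is of electronic energies in the gas phase; only the level of the energy changes: the geometries are those of B3LYP-D3(BJ)/def2-SVP.

This step's reaction energy is -87.5 kcal/mol at B3LYP-D3(BJ)/def2-SVP and -79.4 kcal/mol at B3LYP-D3(BJ)/def2-TZVP: the reaction energy shifts by +8.1 kcal/mol.

Within the class, over 482 counted steps, the same change of level shifts the reaction energy by +7.2 kcal/mol in the median, by +5.8 kcal/mol to +8.2 kcal/mol in eight of ten; this step is among those counted and lies inside that span.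

For a further step of this class, its reaction energy at B3LYP-D3(BJ)/def2-SVP plus 7.2 kcal/mol stands for the one at B3LYP-D3(BJ)/def2-TZVP, give or take 1.4 kcal/mol, as far as that span reaches from the median; the margin tells how well the one level can stand in for the other in this class, not how accurate either is.

This step by the rule: -87.5 kcal/mol plus 7.2 kcal/mol comes to -80.3 kcal/mol; the calculation at B3LYP-D3(BJ)/def2-TZVP has -79.4 kcal/mol, a gap of 0.9 kcal/mol, inside the margin.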